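A: How high is the barrier in these carbamates?

B: Read the drawings first. Here is case A, `O([C:2](=[O:4])[N:3]1[CH2:1][C@@H](CN2CCC[C@@H](Cc3ccc(cc3)F)C2)[C@@H](C[CH2:5]1)NC(Nc1sc(c(C)n1)C(=O)C)=O)C(C)(C)C`, and here is case B, `O=C(Nc1ccc(cc1)F)N1C[CH2:9][N:7]([C:8](=[O:6])OC(C)(C)C)[CH2:10][C@@H]1c1ccccc1`.

A: In each the step is a turn about the carbon-nitrogen bond in a carbamate.

B: Each axis joins a ring nitrogen to a carbonyl carbon that also carries a tert-butoxy group. The neural network potential OrbMol v2 supplied the energies and geometries.

A: At the moving part I read the same pattern in both drawings. N3 carries the ring methylenes C1 and C5, and C2 carries O4 as its carbonyl oxygen. N7 carries the ring methylenes C9 and C10, and C8 carries O6 as its carbonyl oxygen. No bond forms or breaks, and start and end are drawn alike.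

B: The difference begins a bond further out. In case A the ring is a piperidine. The ring carbon beyond C1 carries a methylene leading to a further piperidine ring, and the ring atom beyond C5 is a plain methylene. In case B the ring is a piperazine. The ring carbon beyond C10 carries a phenyl group, and the ring atom beyond C9 is a plain methylene.

A: Across the ring from N3 sits a carbon bearing a urea nitrogen, and that urea leads to a thiazole ring with acetyl and methyl groups. Across the ring from N7 sits the urea nitrogen itself, and that urea leads to a fluorophenyl ring.

B: The molecules differ in more than the groups next to the axis.

A: Which atom faces the carbonyl oxygen in case A?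

B: In the first minimum C1 of case A stands on the side of O4, and in the second minimum C5 does. C2-N3 of case A is 1.37 Å in the first minimum, 1.43 Å at the transition state and 1.37 Å in the second minimum.

A: And in case B?

B: The side of O6 of case B is held by C9 in the first minimum and by C10 in the second minimum. C8-N7 of case B moves from 1.36 Å through 1.42 Å at the transition state to 1.37 Å.

A: That settles the motion. Now give me the energies.

B: Gas-phase electronic energy is meant, counted from the starting minimum. The calculation shows a barrier of 13.2 kcal/mol for case A and a barrier of 18.4 kcal/mol for case B. Each barrier comes from one starting conformer only. The end of case A lies at 0.1 kcal/mol against the start, which counts as level. End minus start of case B is 0.9 kcal/mol, too little to call one the lower. A single transition state was located for each molecule, and more may exist.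

A: Note the origin of those energies as well.

B: The potential aims to copy ωB97M-V in def2-TZVPD.

A: Now set the barriers side by side.

B: From case A to case B the barrier goes up by 5.2 kcal/mol.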